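Given `c1cccc(c1C(c1cnc(s1)N[c:2]1cc(C#N)c[cH:8][cH:5]1)=O)C.[CH3:3]>>c1c(c(C(c2sc(nc2)N[C:2]2[C@@H:5]([CH3:3])[CH:8]=CC(C#N)=C2)=O)ccc1)C`, the forecaster thought of a methyl radical attacking a ring carbon of the ring that carries the cyano group. The step is an addition of a small carbon radical to a carbon of a six-membered aromatic ring. As drawn, C5 is bonded to C2 and C8, and C2 carries the bridging nitrogen. C5-C3 is the new bond, and C2-C5 and C5-C8 each drop to a single bond in the product. The product is drawn with its unpaired electron on C2.

The forecaster judged that a new carbon-carbon sigma bond would outweigh the lost aromatic stabilisation. It expected a fairly early transition state. The forecaster reasoned that attack at C5 would put the unpaired spin on the ring positions ortho and para to that carbon. It argued that the nitrogen-bearing carbon and the cyano-bearing carbon would both carry spin. The forecaster expected both substituents to stabilise the forming radical. The forecaster reasoned from methyl addition to plain benzene. It expected this double stabilisation to lower the barrier of that reference case. It thought the slight nucleophilic character of the methyl radical should suit an electron-poor ring. The forecaster assumed that so small a radical would pay only a minor cost for attack next to the amino substituent. It expected little help from long-range attraction. The forecaster expected the forming bond to be marginally longer than in the benzene case, given a slightly earlier transition state.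

Behind structures and energies stands a neural network potential, OrbMol v2. Throughout, the zero is the separate molecules, with gas-phase electronic energy.

The addition of the methyl radical at C5 has a barrier that comes to 5.7 kcal/mol. The blind guess of 6.5 kcal/mol for the barrier came out 0.8 kcal/mol too high. The step as a whole comes with a reaction energy that comes to -22.2 kcal/mol between the separate, relaxed molecules of both sides. The path started from a single starting conformer.

The geometry comes next, beginning with the two ring bonds at C5. The ring bond C2-C5 has C2-C5 of length 1.39 Å in the path's first minimum, a C2-C5 distance of 1.42 Å in the transition state and a C2-C5 distance of 1.50 Å at the path's product end. Its neighbour in the ring has a C5-C8 length of 1.39 Å at the reactant end, a C5-C8 distance of 1.41 Å in the transition state and a C5-C8 distance of 1.50 Å at the product end. The new bond to the methyl carbon has C5-C3 of length 1.54 Å at the product end and a C5-C3 distance of 2.23 Å in the transition structure. The forecast of 2.32 Å for C5-C3 was 0.09 Å too long. The potential approximates ωB97M-V with def2-TZVPD. The energy of the separated reactants was raised by four tenths of a kcal/mol, a shift fitted to DFT on related steps.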